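`c1ccc(C/[CH:4]=[CH:1]\[CH2:7][SiH3:2])cc1`

Si2-C4 has to form and Si2-C7 has to break, and in the same step C7-C1 rises to a double bond and C1-C4 drops to a single bond. The whole change is written `c1ccc(C/[CH:4]=[CH:1]\[CH2:7][SiH3:2])cc1>>c1ccc(C[C@H:4]([SiH3:2])[CH:1]=[CH2:7])cc1`. The reactant, `[SiH3]C/C=C\Cc1ccccc1`, is an open-chain alkene with a silyl group at one end of its four-carbon chain and a phenyl ring at the other; with its reacting atoms labelled, it reads `c1ccc(C/[CH:4]=[CH:1]\[CH2:7][SiH3:2])cc1`. Si2 carries three hydrogens and one carbon, C7. That carbon is a methylene group joined to the alkene carbon C1, and C1 is doubly bonded to the second alkene carbon, C4. Each alkene carbon carries one hydrogen. The silylmethyl group on C1 and the benzyl group on C4 stand cis across the double bond. The benzyl group consists of a methylene carbon joined to an unsubstituted phenyl ring. The silicon atom is the molecule's sole heteroatom.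

The product, `C=C[C@@H]([SiH3])Cc1ccccc1`, labelled `c1ccc(C[C@H:4]([SiH3:2])[CH:1]=[CH2:7])cc1`, is an isomer of the reactant. Si2 keeps its three hydrogens and now sits on C4. C7 is a terminal methylene group, doubly bonded to C1, and C1 keeps its one hydrogen, so these two carbons make up a vinyl group attached to C4. The benzyl group stays on C4, and the phenyl ring is unchanged. C4 therefore bears four different groups: a hydrogen, the silyl group, the benzyl group and the vinyl group. It is a stereocentre, drawn with a single configuration, whereas the reactant has no stereocentre.

33 reactions that we have computed ourselves make up a card of this reaction's class: each, as drawn, a 1,3-silyl shift of an allylsilane, each with a path that joins its two ends; all of them start from an (E)- or (Z)-3-substituted allylsilane with three hydrogens on silicon, an (E)-3-substituted allyldimethylsilane, or an (E)-crotylsilane with two hydrogens and an aryl or tert-butyl group on silicon; the same holds of this reaction, which is not one of them. A barrier counts from the minimum at the reactant end of the path; all energies are electronic, at ωB97M-V/def2-TZVP//B3LYP-D3(BJ)/def2-SVP in the gas phase. Eight of ten barriers of the card lie between 45.4 kcal/mol and 49.9 kcal/mol; the median, 47.1 kcal/mol, is the estimate for this reaction. Tried on its own members, each left out in turn, the median of the others misses the calculated barrier by 1.8 kcal/mol on the mean; 76% of these estimates lie within two kcal/mol. Calculated, this reaction's barrier is 49.9 kcal/mol. This barrier lies at the upper edge of the span in which eight of ten of the card's barriers lie. The estimate is 2.8 kcal/mol too low; this miss is larger than the card's mean error, 1.8 kcal/mol. At the saddle point, for Si2-C4 the card's middle eight tenths run from 2.29 Å to 2.40 Å; the median of all, 2.36 Å, is the estimate; the calculated length, 2.35 Å, lies 0.01 Å from it; for Si2-C7 the card's middle eight tenths run from 2.33 Å to 2.49 Å; the median of all, 2.37 Å, is the estimate; the calculated length, 2.35 Å, lies 0.02 Å from it. The saddle point is central, judged by how far the bond changes have come.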